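Two bonds have to be made in `c1ccc([C:8]([CH:2]=[C:5]=[O:7])=[O:9])cc1.CS[C:10]#[CH:6]>>CS[c:10]1[o:9][c:8](-c2ccccc2)[cH:2][c:5](=[O:7])[cH:6]1`: O9-C10 and C5-C6. No bond has to be broken. In the ketene, C8 carries the phenyl ring and O9, C2 links C8 to C5, and C5 carries O7. In the alkyne, C10 carries the methylthio group and C6 is the terminal carbon of the triple bond. O9 joins C10 and C5 joins C6, so the chain of O9, C8, C2 and C5 closes with the pair C10 and C6 into a six-membered ring. Within that ring, C8-C2 rises to a double bond, O9-C8 and C2-C5 each drop to a single bond, and C10-C6 drops to a double bond. The step drawn here, read from left to right, is a [4+2] cycloaddition of an alpha-oxoketene with an alkyne to a 4H-pyran-4-one.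

The saddle point and the minima on both sides were optimised at B3LYP-D3(BJ)/def2-SVP in the gas phase, and each other level discussed here is a single point on those geometries. What does the step cost at the level of the geometries? And what does each of the other levels do to that barrier? For what follows, energies are given in electronic energy at B3LYP-D3(BJ)/def2-SVP in the gas phase, unless something else is named, and a barrier is counted from the separated molecules.

The comparison starts with the dispersion term in the level of the geometries. At B3LYP-D3(BJ)/def2-SVP, in electronic energy, the D3(BJ) dispersion term lowers the barrier, counted from the separated molecules, by 6.2 kcal/mol. Next in line is PBE0-D3(BJ)/def2-SVP, taken on the same structures. Going from B3LYP-D3(BJ)/def2-SVP to PBE0-D3(BJ)/def2-SVP//B3LYP-D3(BJ)/def2-SVP, in electronic energy in the gas phase, moves the barrier, counted from the separated molecules, by 0.3 kcal/mol, which counts as about the same. The third single point uses ωB97X-D/def2-SVP. Going from B3LYP-D3(BJ)/def2-SVP to ωB97X-D/def2-SVP//B3LYP-D3(BJ)/def2-SVP, in electronic energy in the gas phase, raises the barrier, counted from the separated molecules, by 5.9 kcal/mol.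

The barriers themselves come next, in the same order. For the level of the geometries, the calculation has a 5.2 kcal/mol barrier in electronic energy above the separated molecules at B3LYP-D3(BJ)/def2-SVP in the gas phase. The first single point shows an 11.4 kcal/mol barrier in electronic energy above the separated molecules at B3LYP/def2-SVP//B3LYP-D3(BJ)/def2-SVP in the gas phase. The second shows a 4.9 kcal/mol barrier in electronic energy above the separated molecules at PBE0-D3(BJ)/def2-SVP//B3LYP-D3(BJ)/def2-SVP in the gas phase. The third carries an 11.1 kcal/mol barrier in electronic energy above the separated molecules at ωB97X-D/def2-SVP//B3LYP-D3(BJ)/def2-SVP in the gas phase.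

The two ends of the path pose a separate question: what energy lies between the separate molecules and the product? The level of the geometries comes to a reaction energy of -63.2 kcal/mol in electronic energy between the separate, relaxed molecules of the two sides at B3LYP-D3(BJ)/def2-SVP in the gas phase. The first single point shows a reaction energy of -56.0 kcal/mol in electronic energy between the separate, relaxed molecules of the two sides at B3LYP/def2-SVP//B3LYP-D3(BJ)/def2-SVP in the gas phase. The second shows a reaction energy of -70.5 kcal/mol in electronic energy between the separate, relaxed molecules of the two sides at PBE0-D3(BJ)/def2-SVP//B3LYP-D3(BJ)/def2-SVP in the gas phase. The third carries a reaction energy of -63.9 kcal/mol in electronic energy between the separate, relaxed molecules of the two sides at ωB97X-D/def2-SVP//B3LYP-D3(BJ)/def2-SVP in the gas phase. Outside that comparison, ωB97M-V/def2-TZVP, which benchmarks usually find more accurate, gives this step a barrier of 13.2 kcal/mol and a reaction energy of -56.2 kcal/mol on the same geometries.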